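Begin where nothing has changed yet, and take nothing on trust. Two species stand side by side: the anion `[SH-:1]`, whose sulfur S1 bears the negative charge and one hydrogen, and the neutral molecule `C[CH:3](C)[F:6]`, in which C3 holds two methyl groups, one hydrogen and the fluorine F6. On the product side stand `C[CH:3](C)[SH:1]` and `[F-:6]`. Reading the two sides against each other, the list of changes is short. The bond S1-C3 forms. The bond C3-F6 breaks. The negative charge, drawn on sulfur at the start, is drawn on fluorine at the end.

That is all the drawings tell. What do they leave open? How high is the climb? Where on the path does the top lie? And do the two bonds change in step, or does one of them run in front of the other?

None of these can be answered without agreed measures. For how far a bond has come, bond orders are Wiberg bond orders in the IAO basis. For the energies, the level is B3LYP-D3(BJ)/ma-def2-SVP (with p functions on hydrogen) in a conductor-like polarizable continuum model of acetonitrile and the energies are given in electronic energy, unless something else is named; a barrier is counted from the complex of the two partners; the geometries were optimised in that medium too.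

Now to the reactant end of the path. What has to be known there is how distant the sulfur still is from C3, and what the carbon-fluorine bond looks like under its eye. In the calculation, 3% into the stretch of the path in which the bonds change, the electronic energy at B3LYP-D3(BJ)/ma-def2-SVP (with p functions on hydrogen) in a conductor-like polarizable continuum model of acetonitrile stands at 12.6 kcal/mol above the complex of the two partners; S1-C3 is 3.01 Å long (bond order 0.04), C3-F6 is 1.54 Å long (0.73).

The next thing to look at is the top of the profile. A sceptic wants three things at that place: the position on the path, the energy, and the state of each of the two bonds, side by side, so that they can be held against the values just given. The computed path supplies them, for 47% into that stretch the energy stands at 28.9 kcal/mol; S1-C3 is 2.62 Å long (bond order 0.39), C3-F6 is 2.05 Å long (0.29).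

Is that point truly the saddle point, or only a point near it? On this the answer is plain: the transition state comes at 47% of the stretch of the path in which the bonds change.

The height then has its own statement. The step has a barrier of 28.9 kcal/mol in electronic energy above the complex of the two partners at B3LYP-D3(BJ)/ma-def2-SVP (with p functions on hydrogen) in a conductor-like polarizable continuum model of acetonitrile. One method is one witness, and a careful reader asks for a second one on the same geometries. That second witness reports a barrier of 35.3 kcal/mol in electronic energy above the complex of the two partners at ωB97M-V/def2-TZVP//B3LYP-D3(BJ)/ma-def2-SVP (with p functions on hydrogen) in a conductor-like polarizable continuum model of acetonitrile.

The question of sequence remains. It can be asked for each bond by itself: at which place on the path has the bond covered the middle of its own change? For the bond to fluorine, C3-F6 is half changed at 36% of the stretch of the path in which the bonds change. For the bond to sulfur, S1-C3 is half changed at 55% of that stretch. Is there a pause between them, with a separate stage for each? The profile says that along the path the bonds change in one stage. As to which of the two bonds runs in front, along the path S1-C3 lags behind C3-F6.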